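`C/[C:9]([CH3:2])=[CH:1]/[N-:3][N+:7]#[C:4]c1ccccc1`

H2-C2 breaks and H2-C4 forms in `C/[C:9]([CH3:2])=[CH:1]/[N-:3][N+:7]#[C:4]c1ccccc1>>C[C:9](=[CH2:2])/[CH:1]=[N:3]\[N:7]=[CH:4]\c1ccccc1`. The step drawn here, read from left to right, is a [1,6] shift of hydrogen from a methyl group, cis to the dipole on the far carbon of the vinyl group, to the nitrile carbon of an N-vinyl nitrile imine, giving an azine. This shift is one of two rival steps of this nitrile imine, and this record does not show it to beat the other, ring closure to a 4H-pyrazole.

Let us read the left-hand structure slowly, atom by atom. C9 carries two methyl groups, and one of them is built on C2, the carbon that holds H2. C9 is doubly bonded to C1, which keeps its one hydrogen on both sides of the arrow. C1 carries N3, and N3 bears the formal negative charge. N3 is joined to N7, which bears the formal positive charge, and N7 is triply bonded to C4. C4 holds the phenyl ring and, on the left, no hydrogen at all.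

Now the right-hand structure. The former H2 sits on C4, and C4 still holds the phenyl ring. C2 has become a methylene end. C2-C9 gains double-bond character, and C1-N3 rises to a double bond. C9-C1 drops to a single bond. N7-C4, triple on the left, is drawn double on the right. Both formal charges are gone. We write the six atoms in a row on the board: C2, C9, C1, N3, N7, C4. H2 leaves one end of that row and arrives at the other, and the other methyl group on C9 stands as drawn on both sides.

We need our terms on the board as well. For the bookkeeping, bond orders are Wiberg bond orders in the IAO basis. Across the top goes the setting, unless another is named: electronic energy, B3LYP-D3(BJ)/def2-SVP, the gas phase, with a barrier measured from the minimum at the reactant end of the path.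

The path has a single stage. We keep our eyes on H2, C4 and C2: in the calculation, 23% into the stretch of the path in which the bonds change, the electronic energy at B3LYP-D3(BJ)/def2-SVP in the gas phase stands at 13.8 kcal/mol above the minimum at the reactant end of the path; H2-C4 is 1.80 Å long (bond order 0.10), H2-C2 is 1.12 Å long (0.85).

Where does the transition state lie along this stretch? 52% of the stretch of the path in which the bonds change lies before the transition state.

How high is the barrier? The climb comes out as a 21.4 kcal/mol barrier at B3LYP-D3(BJ)/def2-SVP in the gas phase, in electronic energy, above the minimum at the reactant end of the path. Beside it we write a 22.1 kcal/mol barrier at ωB97M-V/def2-TZVP//B3LYP-D3(BJ)/def2-SVP in the gas phase, in electronic energy, above the minimum at the reactant end of the path.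

How far have the changing bonds come at the transition state? At the transition state the two forming and breaking bonds stand, on average, at 47% of their change in bond order; under 40% counts as early and over 60% as late, so it is central; the per cent of the stretch measures something else, the place on the way.

We look again at H2, C4 and C2: 74% into the stretch of the path in which the bonds change, the electronic energy at B3LYP-D3(BJ)/def2-SVP in the gas phase stands at 12.2 kcal/mol above the minimum at the reactant end of the path; H2-C4 is 1.12 Å long (bond order 0.79), H2-C2 is 1.74 Å long (0.12). The path goes on beyond the point at 74% of that stretch: the energy there is still 35.7 kcal/mol above the minimum at the product end of the path. The calculation gives a reaction energy of -23.5 kcal/mol at B3LYP-D3(BJ)/def2-SVP in the gas phase, in electronic energy, between the minima at the two ends of the path.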